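`C=C[C:9]#[N+:5][O-:7].CC/[CH:2]=[N:8]/C`

Which bonds have to be made and broken between C9, N8, O7 and C2 in `C=C[C:9]#[N+:5][O-:7].CC/[CH:2]=[N:8]/C>>C=C[C:9]1=[N:5][O:7][C@@H:2](CC)[N:8]1C`?

As drawn, from left to right, this step is a 1,3-dipolar cycloaddition of a nitrile oxide to an imine.

The bonds to be made are C9-N8 and O7-C2. No bond breaks as drawn. The C9-N5 triple bond becomes a double bond, and N8-C2 drops to a single bond.

What sits at the reacting atoms? The nitrile oxide `C=C[C:9]#[N+:5][O-:7]` carries a vinyl group on C9, with the formal positive charge on N5 and the formal negative charge on O7. The imine `CC/[CH:2]=[N:8]/C` carries an ethyl group and a hydrogen on C2 and a methyl group on N8.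

What is new in the product `C=C[C:9]1=[N:5][O:7][C@@H:2](CC)[N:8]1C`? It holds a five-membered ring of C9, N5, O7, C2 and N8, and it has no formal charges. C2 now bears O7, N8, the ethyl group and a hydrogen, and it is a stereocentre. N8 now bears C9, C2 and its methyl group.

On geometries from B3LYP-D3(BJ)/def2-SVP throughout: electronic energies in the gas phase, with barriers from the separated molecules.

This step's barrier reads 13.1 kcal/mol at B3LYP/def2-SVP and 5.6 kcal/mol at B3LYP-D3(BJ)/def2-SVP, a move by -7.5 kcal/mol. In its class the 76 steps computed alike have a median move of -7.6 kcal/mol; between -9.1 kcal/mol and -5.9 kcal/mol fall eight of ten moves: this step lies inside that span. What carries over to a next step computed alike is the barrier at B3LYP/def2-SVP plus the class's median, with an allowance of 1.7 kcal/mol, as an estimate of the barrier at B3LYP-D3(BJ)/def2-SVP: among the steps counted the allowance covered eight of ten or more. The bare distance between this step's two barriers is 7.5 kcal/mol; the sum with the median is 5.5 kcal/mol, 0.1 kcal/mol the distance left: within the allowance. This step does not belong to the 76 steps counted.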